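`C[C:4]1=[CH:3][CH2:5][S:2](=O)(=O)[CH2:1][CH:7]=[C:10]1c1cc(F)cc(F)c1`

Two methylene groups, C1 and C5, flank the sulfonyl sulfur S2 in the step `C[C:4]1=[CH:3][CH2:5][S:2](=O)(=O)[CH2:1][CH:7]=[C:10]1c1cc(F)cc(F)c1>>C/[C:4]([CH:3]=[CH2:5])=[C:10](\c1cc(F)cc(F)c1)[CH:7]=[CH2:1].O=[S:2]=O`. S2 bears two oxygen atoms, and each methylene carbon has an alkene carbon as its other neighbour, C7 beside C1 and C3 beside C5. C7 and C3 each carry one hydrogen atom. The step drawn here, read from left to right, is a cheletropic loss of sulfur dioxide from a 2,7-dihydrothiepine 1,1-dioxide to a hexa-1,3,5-triene whose middle double bond is cis along the chain. In the triene that forms, the chain runs cis through the middle double bond, so the two other groups on that bond, one of them a methyl group, stand cis to each other; whether the bond is labelled E or Z depends only on the priority ranks of its groups. The left side is one molecule, `C[C:4]1=[CH:3][CH2:5][S:2](=O)(=O)[CH2:1][CH:7]=[C:10]1c1cc(F)cc(F)c1`, whose seven-membered ring runs through C4, C3, C5, S2, C1, C7 and C10. That ring has its double bonds at C3-C4 and C10-C7; C4 carries a methyl group, and C10 carries a phenyl ring with a fluorine atom on each of its two meta positions. The right side is two molecules: the open-chain triene `[CH2:5]=[CH:3]/[C:4](C)=[C:10](\[CH:7]=[CH2:1])c1cc(F)cc(F)c1` and sulfur dioxide, `O=[S:2]=O`, which holds S2. Two bonds break, C5-S2 and C1-S2, and S2 has no bond to carbon on the right side. No bond forms between atoms that stand apart on the left side. C5-C3 rises to a double bond, C7-C1 rises to a double bond and C4-C10 rises to a double bond. C3-C4 drops to a single bond, and C10-C7 drops to a single bond. C1 and C5 are the two methylene ends of the triene. Its middle double bond is C4-C10: C4 bears the methyl group and the vinyl group of C3 and C5, and C10 bears the fluorinated phenyl ring and the vinyl group of C7 and C1. By reaction energy is meant the difference between the separate, relaxed molecules of the two sides; the comparison is of electronic energies in the gas phase; both levels are run on one set of geometries, from B3LYP-D3(BJ)/def2-SVP. For this step the calculation gives a reaction energy of 16.1 kcal/mol at B3LYP-D3(BJ)/def2-SVP and of 23.6 kcal/mol at ωB97M-V/def2-TZVP; the shift is +7.5 kcal/mol. Over 137 counted steps of this class, the shift has its median at +7.2 kcal/mol; +5.3 kcal/mol to +8.6 kcal/mol holds eight of ten; this step is among those counted and lies inside that span. On a further step of the class, add 7.2 kcal/mol to the value at B3LYP-D3(BJ)/def2-SVP, and the result estimates that step's reaction energy at ωB97M-V/def2-TZVP, allowing 1.9 kcal/mol, as far as that span reaches from the median; the margin is on the shift between the two levels alone, not on how accurate either level is. On this step: 16.1 kcal/mol plus 7.2 kcal/mol gives 23.3 kcal/mol, where ωB97M-V/def2-TZVP gives 23.6 kcal/mol, a gap of 0.3 kcal/mol, inside the margin; without the median shift the two values lie 7.5 kcal/mol apart.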